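Let us read what is drawn before we ask for any number. The reactant is `[H]/N=[C:6](/N)[N+:3]([O-:2])=[CH2:9]`. N3 carries a formal positive charge and holds three neighbours: the oxide oxygen O2 with its formal negative charge, the terminal methylene carbon C9 through a double bond, and C6. C6 in turn bears an amino group and an imine nitrogen with its hydrogen. The product is `[H]/N=[C:6](/N)[CH2:9][N:3]=[O:2]`. There C6 keeps both of its nitrogen groups and is attached to C9, and C9 is a saturated methylene carbon between C6 and N3.

Which bonds have to change? C9-C6 forms and C6-N3 breaks. In the drawings N3-O2 rises to a double bond, C9-N3 drops to a single bond, and the formal charges on N3 and O2 are gone in the product. C6, N3 and C9 are the three atoms involved, so the saddle point has a ring of three atoms.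

What would one guess from the drawings alone? The forecaster pictured C6 bridging N3 and C9 in a single saddle point. It reasoned that the lone pairs of the two nitrogen groups on C6 should let that carbon reach over to C9 while its hold on N3 loosens. The forecaster judged that this push should make the shift easier than the shift of a plain alkyl group. The forecaster reasoned that the reactant should be a stabilised species and that the product should have no special stabilisation. It expected a weak driving force and a barrier above that of a tautomerisation yet below the cost of homolysis. For the geometry the forecaster expected the old bond to be stretched and the new contact to be the longer of the two. By change in bond order it expected the breaking bond to be the further along.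

Now the picture at the saddle point. The calculation gives lengths of 2.18 Å for C9-C6 and 2.03 Å for C6-N3 at the transition state. On the new contact, the forecast of 2.05 Å for C9-C6 came out 0.13 Å too short, which counts as a hit. On the old bond, the forecast of 1.95 Å for C6-N3 came out 0.08 Å too short, which counts as a hit.

How far has each bond come? A word on definitions: the bond orders are of Wiberg's kind, in the IAO basis and the charges are IAO charges, at B3LYP-D3(BJ)/def2-SVP on the data set's geometries. The calculation gives C9-C6 with a bond order of 0.30 at the transition state and C6-N3 with a bond order of 0.28. On how far each has come: C9-C6 stands at 33% of its change in bond order, and C6-N3 stands at 68% of its change in bond order. On which of them is further along: the blind forecast that C6-N3 would be further along than C9-C6 at the transition state holds: C6-N3 is further along than C9-C6 at the transition state. The two bonds that stay in place show up as N3-O2 with a bond order of 1.45 at the transition state and C9-N3 with a bond order of 1.42. Where does the saddle point stand between the two sides? The calculation says that on average the two forming and breaking bonds stand at 51% of their change in bond order, and the transition state is central.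

And where does the charge sit in the three-atom ring? The calculation puts a charge of 0.33 e on C6 at the transition state, a charge of -0.18 e on C9 and a charge of 0.06 e on N3.

Only now do we ask about heights, and for that we fix the convention: the level is B3LYP-D3/TZVP in the gas phase and the energies are given in electronic energy, unless something else is named; a barrier is counted from the reactant as the data set optimised it on its own. The energies are the RGD1 data set's own, at B3LYP-D3/TZVP; the set assigned the saddle point to this reaction with a trained classifier and reports no path followed from it at a DFT level; bond orders and charges are ours, at B3LYP-D3(BJ)/def2-SVP on the data set's geometries. For the climb the calculation gives a barrier of 46.4 kcal/mol in electronic energy at B3LYP-D3/TZVP in the gas phase (above the reactant as the data set optimised it on its own). On that number, the blind forecast of 36.0 kcal/mol for the barrier in electronic energy at B3LYP-D3/TZVP in the gas phase (above the reactant as the data set optimised it on its own) came out 10.4 kcal/mol too low. How do the two sides compare? The calculation gives a reaction energy of 5.4 kcal/mol in electronic energy at B3LYP-D3/TZVP in the gas phase (between the molecules of the two sides, each as the data set optimised it on its own). For the way back the calculation gives a reverse barrier of 41.0 kcal/mol in electronic energy at B3LYP-D3/TZVP in the gas phase (above the product as the data set optimised it on its own).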